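`C[N:9]1[CH:6]=[C:3](CC#N)[C:1](=O)[C:5]1=[O:7]`

The five-membered ring of the reactant is made of N9, C6, C3, C1 and C5. N9 carries a methyl group, C3 carries a cyanomethyl group and C6 carries a hydrogen. C1 and C5 are neighbouring carbonyl carbons, with O7 on C5, and C5 is bonded to N9 on its other side. The step as drawn is `C[N:9]1[CH:6]=[C:3](CC#N)[C:1](=O)[C:5]1=[O:7]>>C/[N:9]=[CH:6]/[C:3](CC#N)=[C:1]=O.[C-:5]#[O+:7]`. As drawn, from left to right, this step is a loss of carbon monoxide from a pyrrole-2,3-dione to an imidoylketene.

Which bonds have to change? Two bonds break, N9-C5 and C5-C1, and C5 leaves with O7 as carbon monoxide. In the open chain that remains, N9-C6 rises to a double bond, C1-C3 rises to a double bond and C3-C6 drops to a single bond, while in the carbon monoxide C5-O7 rises to a triple bond.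

The saddle point and the minima on both sides were optimised at B3LYP-D3(BJ)/def2-SVP. Every other level is a single point on those geometries. How high is the barrier at the geometry's own level, and what is the reaction energy there? What follows is electronic energy at B3LYP-D3(BJ)/def2-SVP in the gas phase, with each barrier counted from the reactant at its lowest located minimum, wherever nothing else is named. For this step the calculation gives a barrier that comes to 47.0 kcal/mol in electronic energy above the reactant at its lowest located minimum at B3LYP-D3(BJ)/def2-SVP in the gas phase. Between the two sides it finds a 40.6 kcal/mol reaction energy in electronic energy between the separate, relaxed molecules of the two sides at B3LYP-D3(BJ)/def2-SVP in the gas phase.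

What comes out at B3LYP/6-31G(d), the level whose name stands closest to that of the geometry? On those geometries it gives a barrier that comes to 44.0 kcal/mol in electronic energy above the reactant at its lowest located minimum at B3LYP/6-31G(d)//B3LYP-D3(BJ)/def2-SVP in the gas phase. For the two sides there is a 34.5 kcal/mol reaction energy in electronic energy between the separate, relaxed molecules of the two sides at B3LYP/6-31G(d)//B3LYP-D3(BJ)/def2-SVP in the gas phase. In electronic energy in the gas phase, the change from B3LYP-D3(BJ)/def2-SVP to B3LYP/6-31G(d)//B3LYP-D3(BJ)/def2-SVP lowers the barrier, counted from the reactant at its lowest located minimum, by 3.0 kcal/mol.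

The next question concerns PBE0-D3(BJ)/def2-SVP, which shares its basis set with the geometry's own level. What are the numbers for a different functional on that basis set? On the same geometries there is a barrier that comes to 55.2 kcal/mol in electronic energy above the reactant at its lowest located minimum at PBE0-D3(BJ)/def2-SVP//B3LYP-D3(BJ)/def2-SVP in the gas phase. The two sides stand apart by a 49.8 kcal/mol reaction energy in electronic energy between the separate, relaxed molecules of the two sides at PBE0-D3(BJ)/def2-SVP//B3LYP-D3(BJ)/def2-SVP in the gas phase. In electronic energy in the gas phase, the change from B3LYP-D3(BJ)/def2-SVP to PBE0-D3(BJ)/def2-SVP//B3LYP-D3(BJ)/def2-SVP raises the barrier, counted from the reactant at its lowest located minimum, by 8.2 kcal/mol.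

How high is the barrier at M06-2X/def2-TZVP, where functional and basis set are both new? On those geometries it has a barrier that comes to 45.1 kcal/mol in electronic energy above the reactant at its lowest located minimum at M06-2X/def2-TZVP//B3LYP-D3(BJ)/def2-SVP in the gas phase. Its value for the reaction is a 30.6 kcal/mol reaction energy in electronic energy between the separate, relaxed molecules of the two sides at M06-2X/def2-TZVP//B3LYP-D3(BJ)/def2-SVP in the gas phase. In electronic energy in the gas phase, the change from B3LYP-D3(BJ)/def2-SVP to M06-2X/def2-TZVP//B3LYP-D3(BJ)/def2-SVP lowers the barrier, counted from the reactant at its lowest located minimum, by 1.9 kcal/mol.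

Two levels remain, and they share one functional while their basis sets differ. What does ωB97X-D/def2-TZVP give, with the basis set of the level just before? The calculation arrives at a barrier that comes to 48.1 kcal/mol in electronic energy above the reactant at its lowest located minimum at ωB97X-D/def2-TZVP//B3LYP-D3(BJ)/def2-SVP in the gas phase. Beside it stands a 34.4 kcal/mol reaction energy in electronic energy between the separate, relaxed molecules of the two sides at ωB97X-D/def2-TZVP//B3LYP-D3(BJ)/def2-SVP in the gas phase. In electronic energy in the gas phase, the change from B3LYP-D3(BJ)/def2-SVP to ωB97X-D/def2-TZVP//B3LYP-D3(BJ)/def2-SVP raises the barrier, counted from the reactant at its lowest located minimum, by 1.1 kcal/mol.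

And ωB97X-D/6-311+G(d,p), the other basis set with that functional? Here the saddle point lies at a barrier that comes to 48.4 kcal/mol in electronic energy above the reactant at its lowest located minimum at ωB97X-D/6-311+G(d,p)//B3LYP-D3(BJ)/def2-SVP in the gas phase. For the two sides the single points on those geometries yield a 35.3 kcal/mol reaction energy in electronic energy between the separate, relaxed molecules of the two sides at ωB97X-D/6-311+G(d,p)//B3LYP-D3(BJ)/def2-SVP in the gas phase. In electronic energy in the gas phase, the change from B3LYP-D3(BJ)/def2-SVP to ωB97X-D/6-311+G(d,p)//B3LYP-D3(BJ)/def2-SVP raises the barrier, counted from the reactant at its lowest located minimum, by 1.4 kcal/mol.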